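`[CH:6]#[N+:7][NH-:1].FC(F)(F)[N:9]=[CH2:2]`

Which bonds have to be made and broken at C6, N1, C2 and N9 in `[CH:6]#[N+:7][NH-:1].FC(F)(F)[N:9]=[CH2:2]>>FC(F)(F)[N:9]1[CH:6]=[N:7][NH:1][CH2:2]1`?

As drawn, from left to right, this step is a 1,3-dipolar cycloaddition of a nitrile imine to an imine.

C6-N9 and N1-C2 are the two new bonds, and each joins an atom of one molecule to an atom of the other. No pair of bonded atoms is parted outright.

What are the two molecules on the left? The nitrile imine is a chain of three heavy atoms, C6, N7 and N1, with a triple bond C6-N7, a positive formal charge on N7 and a negative one on N1. The imine has a double bond N9-C2.

What sits at the reacting atoms? C6 and N1 each carry one hydrogen, C2 is a methylene end, and N9 bears the trifluoromethyl group.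

What stands on the right? One neutral molecule, a five-membered ring of N9, C6, N7, N1 and C2. C6-N7 is drawn there as a double bond, N9-C2 drops to a single bond, and the formal charges on N7 and N1 are gone.

The class is one in which two molecules become one; the geometries, the harmonic frequencies and the energies all come from one level, B3LYP-D3(BJ)/def2-SVP in the gas phase; both reaction energies are taken between the separate, relaxed molecules of the two sides, the reactant side's energy being taken off the product side's; each species counts as an ideal gas at 1 atm, 298.15 K. For this step the calculation gives a reaction energy of -61.1 kcal/mol in electronic energy and of -42.8 kcal/mol in free energy: its correction is +18.3 kcal/mol. +13.7 kcal/mol is the entropy term by itself: two freely moving molecules have become one, which trades translation and rotation for vibration; beside the entropy term stands +4.6 kcal/mol of zero-point energy and thermal enthalpy.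

Across all classes, over 22,021 computed steps in which two molecules become one (none larger than 28 non-hydrogen atoms), the middle one of the corrections is +18.1 kcal/mol; four in five stay between +16.1 kcal/mol and +19.7 kcal/mol; for a similar step of a class not counted here: add 18.1 kcal/mol to its electronic reaction energy; margin 2.0 kcal/mol. That count is mostly of cycloadditions, though, and a whole class of any kind can lie outside its margin, often at about 15 kcal/mol. Counting this class alone, 49 steps give a median correction of +19.2 kcal/mol, four in five between +18.1 kcal/mol and +20.5 kcal/mol; this step's own correction lies inside that range. With the class known, add 19.2 kcal/mol to a further step's electronic reaction energy to get the one in free energy, with a margin of 1.3 kcal/mol (how far that range reaches from its median); the margins told here describe the correction's spread, not the reaction energy's accuracy.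

On this step the coarser rule gives -43.0 kcal/mol against -42.8 kcal/mol computed: 0.2 kcal/mol apart, inside the coarser rule's margin of 2.0 kcal/mol. With the class's median instead, -61.1 kcal/mol plus 19.2 kcal/mol makes -41.9 kcal/mol, 0.9 kcal/mol away from the computed -42.8 kcal/mol, inside the class's margin of 1.3 kcal/mol; of the two the rule by the count of molecules lands nearer.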